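What can be read off the drawings, before any calculation is asked? In `O=[C:9]=[C:7](Cl)Cl`, C7 carries two chlorine atoms and is doubly bonded to C9, which is doubly bonded to its own oxygen. In `[O:3]=[CH:4]C1OCCO1`, the aldehyde carbon C4 is doubly bonded to O3, and right next to C4 stands a dioxolane ring. The product `O=[C:9]1[O:3][C@@H:4](C2OCCO2)[C:7]1(Cl)Cl` holds a four-membered lactone ring made of C7, C4, O3 and C9. The two chlorine atoms remain on C7, and the dioxolane ring remains on C4. Two bonds form, C7-C4 and C9-O3. C7-C9 drops to a single bond, and C4-O3 drops to a single bond.

What has to be known before a barrier for this step can be quoted? First, where the structures come from. The saddle point and the minima on both sides were optimised at B3LYP-D3(BJ)/def2-SVP, in the gas phase, and every other level here is a single point on those geometries. A sceptic then asks how high the barrier is at that level, and how much of the number belongs to the level. Barriers are counted from the separated molecules; unless something else is named they are given in electronic energy, in the gas phase, at B3LYP-D3(BJ)/def2-SVP.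

The level of the geometry itself comes first, and there the calculation arrives at a barrier in electronic energy above the separated molecules at B3LYP-D3(BJ)/def2-SVP in the gas phase that comes to 14.0 kcal/mol. How much energy does the whole step release at that level? The answer is a reaction energy of -45.1 kcal/mol in electronic energy between the separate, relaxed molecules of the two sides at B3LYP-D3(BJ)/def2-SVP in the gas phase.

What remains once the dispersion term is taken away and the geometries stay untouched? For the barrier, single points on those geometries yield a barrier in electronic energy above the separated molecules at B3LYP/def2-SVP//B3LYP-D3(BJ)/def2-SVP in the gas phase that comes to 19.5 kcal/mol. For the step as a whole, they yield a reaction energy of -38.6 kcal/mol in electronic energy between the separate, relaxed molecules of the two sides at B3LYP/def2-SVP//B3LYP-D3(BJ)/def2-SVP in the gas phase. How large is the dispersion term's share of the barrier, then? At B3LYP-D3(BJ)/def2-SVP, in electronic energy, the D3(BJ) dispersion term lowers the barrier, counted from the separated molecules, by 5.4 kcal/mol.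

One further level is left to question, again on the same geometries. Single points on those geometries bring a barrier in electronic energy above the separated molecules at PBE0-D3(BJ)/def2-SVP//B3LYP-D3(BJ)/def2-SVP in the gas phase that comes to 11.4 kcal/mol. For the step as a whole, they bring a reaction energy of -53.1 kcal/mol in electronic energy between the separate, relaxed molecules of the two sides at PBE0-D3(BJ)/def2-SVP//B3LYP-D3(BJ)/def2-SVP in the gas phase. And the distance between this barrier and the one at the level of the geometry? In electronic energy in the gas phase, the change from B3LYP-D3(BJ)/def2-SVP to PBE0-D3(BJ)/def2-SVP//B3LYP-D3(BJ)/def2-SVP lowers the barrier, counted from the separated molecules, by 2.6 kcal/mol.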